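Note to self: read the drawings before anything else. `[N-:5]=[N+:2]=[O:3]` is a chain of three atoms: N5 at one end with the formal minus charge, N2 in the middle with the formal plus charge, O3 at the other end. `CC(C)(C)OC(=O)[CH:4]=[CH2:8]` has one carbon-carbon double bond, C4-C8. C4 carries a hydrogen and the ester group, whose single-bonded oxygen holds the tert-butyl group. C8 is a plain methylene end with only hydrogens on it.

The chain has two ends and the double bond has two ends, and joining end to end closes a ring of five atoms: C4, C8, N5, N2, O3. There are two ways to pair them. On the substituted carbon at oxygen path, `[N-:5]=[N+:2]=[O:3].CC(C)(C)OC(=O)[CH:4]=[CH2:8]>>CC(C)(C)OC(=O)[C@H:4]1[O:3][N:2]=[N:5][CH2:8]1`, O3-C4 forms and N5-C8 forms: the carbon with the ester group ends up bonded to oxygen, the methylene carbon to nitrogen. On the substituted carbon at nitrogen path, `[N-:5]=[N+:2]=[O:3].CC(C)(C)OC(=O)[CH:4]=[CH2:8]>>CC(C)(C)OC(=O)[C@@H:4]1[N:5]=[N:2][O:3][CH2:8]1`, O3-C8 forms and N5-C4 forms, and the carbon with the ester group ends up bonded to nitrogen. In each product C4-C8 drops to a single bond and O3-N2 drops to a single bond. The fork is purely about which end of the chain meets which carbon.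

Open questions: how high is each barrier, do the two barriers part, and what differs at the two transition states?

At each transition state the reacting atoms form a ring of five atoms, and the shape is s-cis: the ester carbonyl has its oxygen on the same side of its bond to C4 as the double bond C4-C8.

Convention for the next part: the bond orders are of Wiberg's kind, in the IAO basis, at B3LYP-D3(BJ)/def2-SVP. How far has each new bond come at the saddle point? Start with the substituted carbon at oxygen: O3-C4 has made 34% of its change in bond order at the transition state of the substituted carbon at oxygen path, and N5-C8 has made 50% of its change in bond order. Now the substituted carbon at nitrogen: O3-C8 has made 43% of its change in bond order at the transition state of the substituted carbon at nitrogen path, and N5-C4 has made 43% of its change in bond order.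

Now the energies. Here the level is ωB97M-V/def2-TZVP//B3LYP-D3(BJ)/def2-SVP in the gas phase, energies are told in electronic energy and a barrier is measured from the separated molecules, save where something else is named. Each path has its barrier, and the two go side by side: the barrier in electronic energy above the separated molecules at ωB97M-V/def2-TZVP//B3LYP-D3(BJ)/def2-SVP in the gas phase on the substituted carbon at oxygen path, 27.9 kcal/mol, and that on the substituted carbon at nitrogen path, 27.2 kcal/mol, are about the same. Next, the gap: the barrier in electronic energy above the separated molecules at ωB97M-V/def2-TZVP//B3LYP-D3(BJ)/def2-SVP in the gas phase of the substituted carbon at nitrogen path and that of the substituted carbon at oxygen path lie 0.7 kcal/mol apart, which counts as about the same. For the verdict on the two paths, the substituted carbon at nitrogen path and the substituted carbon at oxygen path lie too close to name a winner.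

And the two rings as products? The reaction energy in electronic energy between the separate, relaxed molecules of the two sides at ωB97M-V/def2-TZVP//B3LYP-D3(BJ)/def2-SVP in the gas phase on the substituted carbon at oxygen path, -9.2 kcal/mol, and that on the substituted carbon at nitrogen path, -8.5 kcal/mol, are about the same.

Back to the saddle points, one question at a time. How far have the two new bonds come on average? The mean share of their change in bond order that the two forming bonds have made at the transition state of the substituted carbon at oxygen path, 42%, and that at the transition state of the substituted carbon at nitrogen path, 43%, are about the same. Where on the path does each saddle point stand? The transition state is central in both paths. Do the two new bonds of a path keep pace with each other? The synchronicity at the transition state of the substituted carbon at oxygen path, 0.81, is smaller than that at the transition state of the substituted carbon at nitrogen path, 1.00.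

For the record, the pair of barriers at the level of the geometries goes here too: the barrier in electronic energy above the separated molecules at B3LYP-D3(BJ)/def2-SVP in the gas phase on the substituted carbon at oxygen path, 22.7 kcal/mol, and that on the substituted carbon at nitrogen path, 22.7 kcal/mol, are about the same.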